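What has to change in `C[C:10]#[N+:2][N-:4]/[CH:3]=[C:5](/C1CC1)[CH3:8]>>C/[CH:10]=[N:2]/[N:4]=[CH:3]\[C:5](C1CC1)=[CH2:8]`, and how far does its barrier depend on the kind of calculation?

One bond has to be made, H8-C10, and one has to be broken, H8-C8. As drawn, from left to right, this step is a [1,6] shift of hydrogen from a methyl group, cis to the dipole on the far carbon of the vinyl group, to the nitrile carbon of an N-vinyl nitrile imine, giving an azine. This shift is one of two rival steps of this nitrile imine, and this calculation does not show it to beat the other, ring closure to a 4H-pyrazole.

In the reactant, C10 carries a methyl group and is triple-bonded to N2, which bears the positive formal charge. N4 bears the negative formal charge and is singly bonded to both N2 and C3. C3 carries one hydrogen and is double-bonded to C5. C5 carries a cyclopropyl ring and the methyl carbon C8, and that methyl group holds H8. In the product, C10 bears the former H8 beside its methyl group, and N2-C10 is a double bond. C3-N4 rises to a double bond and C5-C3 drops to a single bond. C8-C5 rises to a double bond, which leaves C8 a methylene end on C5. Both formal charges are gone.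

Geometries from B3LYP-D3(BJ)/def2-SVP; on them electronic energies in the gas phase, barriers from the reactant at its lowest located minimum. 28.2 kcal/mol at M06-2X/def2-TZVP, 26.4 kcal/mol at ωB97M-V/def2-TZVP: this step's barrier moves by -1.8 kcal/mol between the two. In its class 99 steps are computed alike, median move -1.9 kcal/mol; between -3.8 kcal/mol and -1.4 kcal/mol fall eight of ten moves: this step lies inside that span. For a next step computed alike expect the barrier at ωB97M-V/def2-TZVP within 1.9 kcal/mol of its barrier at M06-2X/def2-TZVP plus the class's median: among the steps counted the allowance covered eight of ten or more. With no median added, this step's two barriers, 28.2 kcal/mol and 26.4 kcal/mol, are 1.8 kcal/mol apart; with the median added the sum reads 26.3 kcal/mol and misses by 0.1 kcal/mol: within the allowance. None of the 99 steps counted is this step.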